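Which groups sit on or next to the reacting atoms of `CC(C)(C)c1cccc([CH:5]=[O+:2][BH3-:7])c1>>CC(C)(C)c1cccc([CH2:5][O:2][BH2:7])c1`?

The step drawn here, read from left to right, is a hydride shift from boron to carbon in the Lewis adduct of a borane and a carbonyl compound.

What does C5 carry in the reactant? C5 bears one hydrogen and the benzene ring, and a double bond joins it to O2. The ring holds a second substituent, a tert-butyl group, meta to the ring carbon that bears C5: a single ring carbon with its hydrogen stands between the two substituted positions. The other four ring positions carry hydrogen, and no bond of the tert-butyl group changes in this step.

What do the oxygen and the boron carry? O2 has two neighbours, C5 and B7, and a formal positive charge. B7 is bound to O2 and to three hydrogens, one of them named H7, and it has a formal negative charge. It bears no carbon group. Along the drawn chain, two atoms, B7 and O2, stand between H7 and C5.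

Which bonds change? B7-H7 breaks and H7-C5 forms, in the same step. C5-O2 drops to a single bond. The bond between B7 and O2 is drawn single on both sides of the arrow.

What is new in the product? The new bond is H7-C5, so C5 now bears two hydrogens and the ring. B7 now bears two hydrogens, and the drawing of `[BH2:7][O:2][CH2:5]c1cccc(C(C)(C)C)c1` has no formal charges on O2 or B7.

Electronic energies in the gas phase, barriers from the reactant at its lowest located minimum; both levels on geometries from B3LYP-D3(BJ)/def2-SVP.

The barrier of this step: 14.0 kcal/mol at M06-2X/def2-TZVP; 14.0 kcal/mol at ωB97M-V/def2-TZVP; the move, 0.0 kcal/mol. The class's own record, 30 steps computed alike: a median move of +0.1 kcal/mol, eight of ten from -0.2 kcal/mol to +0.5 kcal/mol: this step lies inside that span. The class's median move, +0.1 kcal/mol, is small: what counts on a next step of this class computed alike is the allowance: the barrier at M06-2X/def2-TZVP with the median added came within 0.4 kcal/mol of the barrier at ωB97M-V/def2-TZVP in eight of ten or more of these steps. This step's own sum, 14.1 kcal/mol, misses its barrier at ωB97M-V/def2-TZVP by 0.1 kcal/mol: within the allowance.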